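`O=C(C(F)(F)F)[C@:2]1(C(F)(F)F)[CH2:9][C:7](=O)[O:3]1>>O=[C:7]=[CH2:9].O=C(C(F)(F)F)[C:2](C(F)(F)F)=[O:3]`

`O=[C:7]1[CH2:9][C@@:2](c2cccc(Cl)c2)(C(F)(F)F)[O:3]1>>O=[C:7]=[CH2:9].FC(F)(F)[C:2](c1cccc(Cl)c1)=[O:3]`

Each of the two reactions drawn here, read from left to right, is a [2+2] cycloreversion of a beta-lactone to a ketene and a carbonyl compound.

The single change between the two structures is the group on C2: the trifluoroacetyl member carries a trifluoroacetyl group there, and the 3-chlorophenyl member carries a 3-chlorophenyl group. In each member the reactant is a four-membered ring made up of C2, C9, C7 and O3. C7 is the lactone carbonyl carbon, bonded to the ring oxygen O3 and to the methylene carbon C9. C2 links C9 to O3 and carries two substituents outside the ring: a trifluoromethyl group, present in both members, and the group that varies. In the trifluoroacetyl member, that group is attached through its carbonyl carbon, which bears a second trifluoromethyl group. In the 3-chlorophenyl member, it is attached through a carbon of a benzene ring that has chlorine at the meta position. The varied group sits directly on C2, one of the reacting atoms. Two bonds break in both reactions, C9-C2 and O3-C7, and the ring opens into two molecules. C9-C7 rises to a double bond, and so does C2-O3. The molecule holding C7 and C9 is ketene, the product common to both members. The molecule holding C2 and O3 is a ketone that retains both substituents of C2. For the trifluoroacetyl member this is a diketone with two adjacent carbonyl groups, each bearing a trifluoromethyl group. For the 3-chlorophenyl member it is a ketone with the trifluoromethyl group and the 3-chlorophenyl group on its carbonyl carbon C2.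

All barriers here come from one level, B3LYP-D3(BJ)/def2-SVP, in the gas phase; both kinds of energy rest on the geometries computed at B3LYP-D3(BJ)/def2-SVP, and the harmonic frequencies are computed there too; which barrier is the lower is said only for gaps over 1.0 kcal/mol; the zero of both barriers is the reactant at its lowest located minimum; 298.15 K and 1 atm, ideal gas, are the conditions of the free energies.

The barriers in electronic energy are 52.6 kcal/mol for the trifluoroacetyl member and 53.1 kcal/mol for the 3-chlorophenyl member: 0.5 kcal/mol apart, and so too close to call.

The trifluoroacetyl member's barrier stands at 48.8 kcal/mol and the 3-chlorophenyl member's at 49.9 kcal/mol in free energy, a gap of 1.1 kcal/mol with the trifluoroacetyl member as the lower.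

Going from electronic energy to free energy, the barrier of the trifluoroacetyl member moves by -3.8 kcal/mol, that of the 3-chlorophenyl member by -3.2 kcal/mol; taken as the 3-chlorophenyl member's barrier less the trifluoroacetyl member's, the gap is +0.5 kcal/mol in electronic energy and +1.1 kcal/mol in free energy, a move of 0.6 kcal/mol.

With 170 pairs of 138 reactions of this class counted, a barrier's move has a median size of 3.4 kcal/mol, a gap's move one of 0.5 kcal/mol, and eight of ten gaps move by no more than 0.8 kcal/mol; 129 of the pairs have a gap that is called in electronic energy: in free energy the order is kept in 115 of these, turned round in none and too close to call in 14; the count takes in this pair too.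

Turning to a further pair of the class, what the gap is in electronic energy serves as the estimate in free energy, and eight of ten stay within 0.8 kcal/mol of that; a single barrier is another matter: its median move, 3.4 kcal/mol, is at least twice the gap's, 0.5 kcal/mol; how true the harmonic treatment is lies outside these numbers.

Worked on this pair: a move of 0.6 kcal/mol, within the allowance of 0.8 kcal/mol; the order of the two is too close to call in electronic energy and called in free energy, with the trifluoroacetyl member the lower.

How often such an estimate holds was counted on some computed cases of the class; for further cases it may hold less often.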